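In `Fc1cccc([N:8]=[N+:5]=[N-:2])c1.CO/[CH:3]=[CH:7]/C>>CO[C@H:3]1[N:2]=[N:5][N:8](c2cccc(F)c2)[C@@H:7]1C`, the aryl ring, with its fluorine meta to the azide, sits on N8, while the terminal nitrogen N2 carries no substituent and the central nitrogen N5 stands between them. On the alkene partner, C3 bears the methoxy group and C7 bears the methyl group. Two bonds form, N8-C7 and N2-C3, and the drawn product is a ring of five atoms: C3, N2, N5, N8 and C7. The carbon-carbon double bond C7-C3 drops to a single bond, as does N8-N5. In the product, C3 holds the methoxy group next to N2, and C7 holds the methyl group next to the aryl-bearing N8.

As drawn, from left to right, this step is a 1,3-dipolar cycloaddition of an azide to an alkene.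

Two questions are open for this one case. How high is the barrier to forming N8-C7 and N2-C3, and how much energy separates the two sides? How far do those numbers differ from one level of theory to another?

The saddle point, where the reacting atoms form a ring of five atoms, and the minima on both sides were optimised at B3LYP-D3(BJ)/def2-SVP. Every other level discussed here is a single point on those geometries.

The setting, unless another is named: electronic energy, B3LYP-D3(BJ)/def2-SVP, the gas phase, with a barrier measured from the separated molecules.

For the saddle point, the calculation finds a barrier that comes to 15.6 kcal/mol above the separated molecules, in electronic energy at B3LYP-D3(BJ)/def2-SVP in the gas phase. The step as a whole carries a -27.6 kcal/mol reaction energy between the separate, relaxed molecules of the two sides, in electronic energy at B3LYP-D3(BJ)/def2-SVP in the gas phase.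

What does B3LYP/6-31G(d) make of the same structures? Its single point yields a barrier that comes to 21.3 kcal/mol above the separated molecules, in electronic energy at B3LYP/6-31G(d)//B3LYP-D3(BJ)/def2-SVP in the gas phase. For the two sides, it comes with a -22.2 kcal/mol reaction energy between the separate, relaxed molecules of the two sides, in electronic energy at B3LYP/6-31G(d)//B3LYP-D3(BJ)/def2-SVP in the gas phase. In terms of the shift, set against B3LYP-D3(BJ)/def2-SVP, B3LYP/6-31G(d)//B3LYP-D3(BJ)/def2-SVP raises the barrier, counted from the separated molecules, by 5.7 kcal/mol; both barriers are in electronic energy in the gas phase.

The next functional in the series brings a new basis set with it. Here the saddle point stands at a barrier that comes to 21.3 kcal/mol above the separated molecules, in electronic energy at M06-2X/6-311+G(d,p)//B3LYP-D3(BJ)/def2-SVP in the gas phase. The two sides are separated by a -31.8 kcal/mol reaction energy between the separate, relaxed molecules of the two sides, in electronic energy at M06-2X/6-311+G(d,p)//B3LYP-D3(BJ)/def2-SVP in the gas phase. As for the shift, set against B3LYP-D3(BJ)/def2-SVP, M06-2X/6-311+G(d,p)//B3LYP-D3(BJ)/def2-SVP raises the barrier, counted from the separated molecules, by 5.7 kcal/mol; both barriers are in electronic energy in the gas phase.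

One level remains, and it keeps the basis set of the geometry's own level. Its single point returns a barrier that comes to 20.7 kcal/mol above the separated molecules, in electronic energy at ωB97X-D/def2-SVP//B3LYP-D3(BJ)/def2-SVP in the gas phase. The step then comes out with a -34.3 kcal/mol reaction energy between the separate, relaxed molecules of the two sides, in electronic energy at ωB97X-D/def2-SVP//B3LYP-D3(BJ)/def2-SVP in the gas phase. Finally, set against B3LYP-D3(BJ)/def2-SVP, ωB97X-D/def2-SVP//B3LYP-D3(BJ)/def2-SVP raises the barrier, counted from the separated molecules, by 5.1 kcal/mol; both barriers are in electronic energy in the gas phase.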